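Let us read this one from the drawing, beginning with the groups on and next to the reacting atoms: `C1C[C:4](=[O+:3][O-:8])C1.CC(=O)OCC[SH:1]>>CC(=O)OCC[S:1][C:4]1([O:3][OH:8])CCC1`. The step drawn here, read from left to right, is an addition of the S-H bond of a single thiol molecule across a carbonyl oxide, computed in the gas phase.

What stands on the left? One molecule is a four-membered carbon ring with the carbonyl oxide on one of its ring carbons. That carbon is C4: it has a methylene group on each side in the ring and a double bond to O3. O3 bears the formal plus charge and is joined to O8, which bears the formal minus charge. And the partner? It is a thiol: S1 holds H1 and a two-carbon chain, and the other end of that chain carries the oxygen of an acetate ester.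

What stands on the right? You find one neutral molecule, `CC(=O)OCC[S:1][C:4]1([O:3][OH:8])CCC1`. Which bonds are new? C4-S1 forms, and O8-H1 forms. Which bond is gone? S1-H1 breaks, and H1 passes from S1 to O8. C4-O3 drops to a single bond. C4 now bears the sulfur of the thiol and a hydroperoxide group, and the formal charges on O3 and O8 are gone.

A reaction energy is the difference between the separate, relaxed molecules of the two sides; the geometries come from B3LYP-D3(BJ)/def2-SVP and stay the same at both levels; the energies are electronic, in the gas phase. At M06-2X/def2-TZVP this step's reaction energy is -55.0 kcal/mol; at ωB97M-V/def2-TZVP it is -54.1 kcal/mol, a shift of +0.9 kcal/mol. Among the 92 steps counted for this class, the shift has its median at +0.9 kcal/mol; +0.7 kcal/mol to +1.2 kcal/mol holds eight of ten; this step is among those counted and lies inside that span. Given a further step of the class, add 0.9 kcal/mol to the value at M06-2X/def2-TZVP, and the result estimates that step's reaction energy at ωB97M-V/def2-TZVP, allowing 0.3 kcal/mol, as far as that span reaches from the median; that margin is on the change of level alone. On this step -55.0 kcal/mol plus 0.9 kcal/mol gives -54.1 kcal/mol, which is the value computed at ωB97M-V/def2-TZVP to the tenth; if the 0.9 kcal/mol is left out, the gap comes to 0.9 kcal/mol.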